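The cyanomethyl member: `CC(C)/[CH:7]=[S+:4]/[O-:5].C[C:1](C)=[CH:6]CC#N>>CC(C)[C@H:7]1[S:4][O:5][C:1](C)(C)[C@H:6]1CC#N`

The formyl member: `CC(C)/[CH:7]=[S+:4]/[O-:5].C[C:1](C)=[CH:6]C=O>>CC(C)[C@@H:7]1[S:4][O:5][C:1](C)(C)[C@@H:6]1C=O`

The pair shown is made of two reactions of a single class: from left to right as drawn, a 1,3-dipolar cycloaddition of a sulfine (a thiocarbonyl oxide) to an alkene each time.

Both reactions start from the same sulfine: an isopropyl group on C7, a double bond from C7 to S4, and O5 on S4, with a formal plus charge on S4 and a formal minus charge on O5. Both alkene partners have two methyl groups on C1 and a double bond from C1 to C6, and C6 carries one hydrogen and one other group. On the right-hand side of each reaction stands a single product, a five-membered ring running C7, S4, O5, C1, C6 and back to C7. Two bonds are new there: C7-C6 and O5-C1. C7-S4 drops to a single bond, C6-C1 drops to a single bond, and the formal charges on S4 and O5 are gone. The one group that changes is the one on C6. In the cyanomethyl member it is a methylene carrying a cyano group, so one carbon stands between C6 and the cyano group. In the formyl member it is an aldehyde group, its carbonyl carbon bonded straight to C6. On both sides the group sits directly on C6, an atom whose bonds change: an alkene carbon on the left, a ring carbon bonded to C7 and C1 on the right.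

Reactants and products keep their gas-phase structures, and the solvent model is applied to these in a single-point calculation; a reaction energy is, for both members, the difference between the separate, relaxed molecules of the two sides, left-hand side subtracted from right-hand side; which member has the lower, that is the more negative, reaction energy is said only for differences above 1.0 kcal/mol; the level B3LYP-D3(BJ)/def2-SVP and electronic energy are common to the four reaction energies. In the gas phase the cyanomethyl member shows a reaction energy of -43.4 kcal/mol, the formyl member one of -40.2 kcal/mol; the difference comes to 3.2 kcal/mol, and the lower value belongs to the cyanomethyl member. Taken in a conductor-like polarizable continuum model of acetonitrile, the reaction energy is -42.2 kcal/mol in the cyanomethyl member's case and -36.5 kcal/mol in the formyl member's: the cyanomethyl member is lower in reaction energy by 5.7 kcal/mol. The formyl member's reaction energy less the cyanomethyl member's equals the energy of an exchange on paper, in which the formyl member's reaction runs forwards and the cyanomethyl member's backwards. The step from the gas phase to the conductor-like model of acetonitrile changes the reaction energy of the cyanomethyl member by +1.2 kcal/mol and that of the formyl member by +3.7 kcal/mol; with its sign, the difference is +3.2 kcal/mol before and +5.7 kcal/mol after the change, 2.5 kcal/mol apart. For this class the count runs over 480 pairs, which draw on 376 reactions: a reaction energy shifts by 3.4 kcal/mol in the median, a difference by 0.6 kcal/mol (sizes only); eight in ten differences change by 1.1 kcal/mol at most; a lower member is named in the gas phase in 374 pairs; in the conductor-like model of acetonitrile that member stays lower in 338, gives way in none, and the call is too close in 36; this pair is part of that count. Looking ahead to the next pair of this class, the difference in the gas phase is kept as the estimate in the conductor-like model of acetonitrile, with 1.1 kcal/mol either way covering eight cases out of ten; the lower member stays the lower in 338 of 374 pairs that can be ranked; one reaction energy alone shifts by 3.4 kcal/mol in the median, at least double the 0.6 kcal/mol of a difference; whether the continuum model is right in itself, these counts do not say. This pair: a change of 2.5 kcal/mol in the difference, outside the 1.1 kcal/mol that covers eight pairs in ten; the ranking is the same both times: the cyanomethyl member lies lower in the gas phase and in the conductor-like model of acetonitrile.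

How often such an estimate holds was counted on some computed cases of the class; for further cases it may hold less often.

Oxidised sulfur needs a larger basis than def2-SVP. B3LYP-D3(BJ)/def2-SVP puts the gas-phase reaction energies too low: on the same geometries ωB97M-V/def2-TZVP gives -35.3 kcal/mol for the cyanomethyl member and -34.8 kcal/mol for the formyl member. By those values the two reaction energies are too close to rank.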